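The question: what happens along the path of `FC(F)[C:7]#[N+:4][S-:9].C[C:1](C)=[CH:6]C=O>>C[C:1]1(C)[C:7](C(F)F)=[N:4][S:9][C@H:6]1C=O`, where does its transition state lie, and how do the two new bonds change?

Two bonds have to be made, C7-C1 and S9-C6, and no bond breaks outright. C7-C1 is a new bond between the carbon of the carbon-nitrogen triple bond and the alkene carbon that bears the two methyl groups. S9-C6 is a new bond between the terminal sulfur and the alkene carbon that bears one hydrogen and the aldehyde group. Two bonds that stay in place change their order: C7-N4 drops from the triple bond as drawn to a double bond, and C1-C6 drops to a single bond.

The drawings give the rest. In `FC(F)[C:7]#[N+:4][S-:9]` the atoms C7, N4 and S9 are joined in a row: C7 carries the difluoromethyl group, N4 has a formal positive charge and S9 a formal negative charge. In `C[C:1](C)=[CH:6]C=O` the alkene joins C1 to C6, and the aldehyde group stands on C6. The drawn product `C[C:1]1(C)[C:7](C(F)F)=[N:4][S:9][C@H:6]1C=O` holds a five-membered ring. Going round it one meets C1, C7, N4, S9 and C6 and then C1 again. The formal charges on N4 and S9 are gone, and the two methyl groups, the difluoromethyl group and the aldehyde group all stay where they stood.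

As drawn, from left to right, this step is a 1,3-dipolar cycloaddition of a nitrile sulfide to an alkene.

Three things are open. Where on the path does the transition state lie? How high is it? Do C7-C1 and S9-C6 change together or one after the other?

For the energies, barriers are counted from the complex of the two partners; unless something else is named they are given in electronic energy, in the gas phase, at B3LYP-D3(BJ)/def2-SVP. For the bonds, the bond orders are of Wiberg's kind, in the IAO basis and the charges are IAO charges.

The distances to watch are those between C7 and C1 and between S9 and C6, the atom pairs of the two ring bonds to be made. One point on the climb shows where these atoms stand: at 24% of the stretch of the path in which the bonds change the electronic energy at B3LYP-D3(BJ)/def2-SVP in the gas phase is 13.1 kcal/mol above the complex of the two partners, with C7-C1 at 2.31 Å (bond order 0.22), S9-C6 at 2.87 Å (0.14).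

The next thing to look at is the saddle point itself. The transition state lies at 31% of the stretch of the path in which the bonds change. Judged by how far the bond changes have come, the transition state is early.

This saddle point carries a barrier of 13.5 kcal/mol in electronic energy above the complex of the two partners at B3LYP-D3(BJ)/def2-SVP in the gas phase. It also carries a barrier of 16.8 kcal/mol in electronic energy above the complex of the two partners at ωB97M-V/def2-TZVP//B3LYP-D3(BJ)/def2-SVP in the gas phase.

How many stages does the path have? The path has a single stage.

The timing of the two new bonds comes next. C7-C1 is half changed at 41% of the stretch of the path in which the bonds change, and S9-C6 is half changed at 53% of that stretch.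

Past the saddle point, the same two atom pairs remain the ones to look at. At 99% of the stretch of the path in which the bonds change the electronic energy at B3LYP-D3(BJ)/def2-SVP in the gas phase is 22.4 kcal/mol below the complex of the two partners, with C7-C1 at 1.55 Å (bond order 0.95), S9-C6 at 2.09 Å (0.83).

The point at 99% of that stretch is not the path's end: its energy stands 9.5 kcal/mol above the minimum at the product end of the path. The step has a reaction energy in electronic energy between the minima at the two ends of the path at B3LYP-D3(BJ)/def2-SVP in the gas phase that comes to -31.9 kcal/mol. With the geometries unchanged, a better level, ωB97M-V/def2-TZVP, gives this step a reaction energy of -44.0 kcal/mol.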